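In `N#Cc1ccc([N:5]=[N+:9]=[N-:7])cc1.CC(=O)[C:6](C)=[CH2:2]>>CC(=O)[C@:6]1(C)[N:5](c2ccc(C#N)cc2)[N:9]=[N:7][CH2:2]1` two bonds have to form: N5-C6 and N7-C2. C6-C2 drops to a single bond. N5-N9 drops to a single bond. That closes a ring of five atoms, and I count them off: C6, N5, N9, N7, C2.

Now I set `N#Cc1ccc([N:5]=[N+:9]=[N-:7])cc1.CO[C:6](C)=[CH2:2]>>CO[C@:6]1(C)[N:5](c2ccc(C#N)cc2)[N:9]=[N:7][CH2:2]1` beside it. The partner `N#Cc1ccc([N:5]=[N+:9]=[N-:7])cc1` stays as it is. One thing changes: the acetyl group on C6 gives way to a methoxy group. C6 is itself a reacting atom, the carbon end of the new bond N5-C6. So the change sits directly on an atom that gains a bond. C2 is the methylene end, and nothing on it is touched.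

What does this one swap do to the barrier? Which new bond has come further in each member? What charge sits on N5, C6 and C2? I leave those open and take them in turn.

The barrier comes first. One convention for everything below: unless the sentence names something else, read every energy as electronic energy at ωB97M-V/def2-TZVP on geometries from B3LYP-D3(BJ)/def2-SVP in the gas phase and every barrier as measured from the separated molecules. I make the swap. In the calculation, going from the acetyl member to the methoxy member raises the barrier in electronic energy above the separated molecules at ωB97M-V/def2-TZVP//B3LYP-D3(BJ)/def2-SVP in the gas phase by 1.4 kcal/mol, from 16.9 kcal/mol to 18.3 kcal/mol.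

Now I look at each transition state. The charges are IAO charges and the bond orders are of Wiberg's kind, in the IAO basis, at B3LYP-D3(BJ)/def2-SVP. The varied group sits on C6. The bond I ask about next is N5-C6, set against N7-C2. Does N5-C6 keep pace with N7-C2 in the acetyl member? N7-C2 is further along than N5-C6 at the transition state of the acetyl member. And in the methoxy member? At the transition state of the methoxy member, N7-C2 is further along than N5-C6. Where on the path do these saddle points stand? The transition state is early in both members. How evenly do the two forming bonds move? The synchronicity at the transition state of the acetyl member, 0.77, is larger than that at the transition state of the methoxy member, 0.65. I note one shared result: the two members are about the same in the mean share of their change in bond order that the two forming bonds have made and the charge on N7, all at the transition state.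

Where does the step end? Here the calculation says that the reaction energy in electronic energy between the separate, relaxed molecules of the two sides at ωB97M-V/def2-TZVP//B3LYP-D3(BJ)/def2-SVP in the gas phase for the methoxy member, -30.9 kcal/mol, is lower than that for the acetyl member, -29.8 kcal/mol. I also check the barriers at the level of the geometries. The barrier in electronic energy above the separated molecules at B3LYP-D3(BJ)/def2-SVP in the gas phase for the acetyl member, 10.2 kcal/mol, and that for the methoxy member, 10.7 kcal/mol, are about the same.

Back to the transition states, atom by atom. N5 is the nitrogen that bonds to C6. The charge on N5 at the transition state of the methoxy member, -0.24 e, is more negative than that at the transition state of the acetyl member, -0.18 e. Then C6 itself, the carrier of the varied group. The charge on C6 at the transition state of the acetyl member, 0.03 e, is more negative than that at the transition state of the methoxy member, 0.28 e. Then C2, the methylene end. The charge on C2 at the transition state of the methoxy member, -0.35 e, is more negative than that at the transition state of the acetyl member, -0.26 e.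

Which charge on C2 goes with the lower barrier in this pair?

In this pair the lower barrier in electronic energy above the separated molecules at ωB97M-V/def2-TZVP//B3LYP-D3(BJ)/def2-SVP in the gas phase goes with the less negative charge on C2 at the transition state.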